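`CC[C:7]1=[CH:2][C:8](C)(C)[S:3][CH:6]=[CH:4]1`

The reactant is a six-membered ring that holds one sulfur atom. S3 is bonded to C8, the saturated ring carbon, which carries two methyl groups, and on its other side to C6. C8 is joined to C2, and C2 is double bonded to C7, the ring carbon with the ethyl group. C7 is bonded to C4, which is double bonded to C6. The step as drawn is `CC[C:7]1=[CH:2][C:8](C)(C)[S:3][CH:6]=[CH:4]1>>CC/[C:7]([CH:2]=[C:8](C)C)=[CH:4]/[CH:6]=[S:3]`. As drawn, from left to right, this step is a six-electron ring opening of a 2H-thiopyran, in which the bond from sulfur to the saturated ring carbon breaks, to an open-chain thiocarbonyl compound with a cis middle double bond. S3-C8 breaks, S3-C6 rises to a double bond, C8-C2 rises to a double bond, C7-C4 rises to a double bond, C2-C7 drops to a single bond and C4-C6 drops to a single bond.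

The forecaster reasoned that sulfur would overlap poorly with carbon and that the new thiocarbonyl group would carry a weak pi bond. It judged that this group would be high in energy compared with the thioether it came from. The forecaster expected the two methyl groups on C8 to favour the closed ring. It thought that the trisubstituted alkene gained at C8 would be worth less than the loss at sulfur. The forecaster concluded that the opening would be clearly uphill. The forecaster reasoned that the barrier would have to exceed that reaction energy. It expected a further cost from twisting a ring with a long soft carbon-sulfur bond. It pictured a transition state that would gain little from the weak developing thiocarbonyl group.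

Unless something else is named, an energy here is an electronic energy at ωB97M-V/def2-TZVP on geometries from B3LYP-D3(BJ)/def2-SVP in the gas phase and a barrier is counted from the reactant at its lowest located minimum. The calculation finds a barrier of 30.4 kcal/mol in electronic energy above the reactant at its lowest located minimum at ωB97M-V/def2-TZVP//B3LYP-D3(BJ)/def2-SVP in the gas phase. On the height of the saddle point, the blind forecast of 30.0 kcal/mol for the barrier in electronic energy above the reactant at its lowest located minimum at ωB97M-V/def2-TZVP//B3LYP-D3(BJ)/def2-SVP in the gas phase proved 0.4 kcal/mol too low, which counts as a hit.

Zero-point energy is the vibrational energy that a molecule keeps even at absolute zero. With this term the step has a barrier of 29.0 kcal/mol in electronic energy with zero-point energy above the reactant at its lowest located minimum at ωB97M-V/def2-TZVP//B3LYP-D3(BJ)/def2-SVP in the gas phase. The barrier, counted from the reactant at its lowest located minimum, falls by 1.4 kcal/mol when electronic energy with zero-point energy takes the place of electronic energy at B3LYP-D3(BJ)/def2-SVP in the gas phase. Enthalpy is the next kind of energy, and here the step has a barrier of 29.1 kcal/mol in enthalpy above the reactant at its lowest located minimum at ωB97M-V/def2-TZVP//B3LYP-D3(BJ)/def2-SVP in the gas phase. The barrier, counted from the reactant at its lowest located minimum, falls by 1.3 kcal/mol when enthalpy takes the place of electronic energy at B3LYP-D3(BJ)/def2-SVP in the gas phase. In free energy the step shows a barrier of 28.5 kcal/mol in free energy (harmonic, 1 atm) above the reactant at its lowest located minimum at ωB97M-V/def2-TZVP//B3LYP-D3(BJ)/def2-SVP in the gas phase. A change of standard state gives a barrier of 28.5 kcal/mol in free energy (harmonic, 1 M) above the reactant at its lowest located minimum at ωB97M-V/def2-TZVP//B3LYP-D3(BJ)/def2-SVP in the gas phase. With the low modes after Grimme the entry is a barrier of 28.7 kcal/mol in free energy (low modes after Grimme, 1 atm) above the reactant at its lowest located minimum at ωB97M-V/def2-TZVP//B3LYP-D3(BJ)/def2-SVP in the gas phase. At the other standard state that treatment gives a barrier of 28.7 kcal/mol in free energy (low modes after Grimme, 1 M) above the reactant at its lowest located minimum at ωB97M-V/def2-TZVP//B3LYP-D3(BJ)/def2-SVP in the gas phase.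

From the kind of energy the discussion turns to the method, while the structures stay as they are. Level after level on the same structures (the saddle point and the minima on both sides, from B3LYP-D3(BJ)/def2-SVP), the barrier in electronic energy above the reactant at its lowest located minimum in the gas phase reads 22.3 kcal/mol at B3LYP-D3(BJ)/def2-SVP, 28.1 kcal/mol at M06-2X/6-311+G(d,p), 29.2 kcal/mol at M06-2X/def2-TZVP and 30.4 kcal/mol at ωB97M-V/def2-TZVP. With B3LYP-D3(BJ)/def2-SVP as the reference, M06-2X/6-311+G(d,p)//B3LYP-D3(BJ)/def2-SVP gives a barrier, counted from the reactant at its lowest located minimum, that is 5.8 kcal/mol higher, in electronic energy in the gas phase. With B3LYP-D3(BJ)/def2-SVP as the reference, M06-2X/def2-TZVP//B3LYP-D3(BJ)/def2-SVP gives a barrier, counted from the reactant at its lowest located minimum, that is 6.9 kcal/mol higher, in electronic energy in the gas phase.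

The path ends at the open-chain thiocarbonyl compound. The geometry's own level gives a 16.8 kcal/mol reaction energy in electronic energy between the minima at the two ends of the path at B3LYP-D3(BJ)/def2-SVP in the gas phase. The end points show a 22.5 kcal/mol reaction energy in electronic energy between the minima at the two ends of the path at ωB97M-V/def2-TZVP//B3LYP-D3(BJ)/def2-SVP in the gas phase. The two species show a 17.7 kcal/mol reaction energy in electronic energy between the reactant and the product, each at its lowest located minimum at ωB97M-V/def2-TZVP//B3LYP-D3(BJ)/def2-SVP in the gas phase. As for the energy of the whole step, the blind forecast of 13.0 kcal/mol for the reaction energy in electronic energy between the reactant and the product, each at its lowest located minimum at ωB97M-V/def2-TZVP//B3LYP-D3(BJ)/def2-SVP in the gas phase proved 4.7 kcal/mol too low.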